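I look at what is drawn. In `CC(C)/[CH:4]=[S+:1]/[O-:6]` the isopropyl group sits on C4. C4 is double-bonded to S1, and S1 carries O6. The formal charges stand on these two atoms, plus on S1 and minus on O6. In `[CH:9]#[C:2][Si](C)(C)C` the trimethylsilyl group sits on C2. C9 carries a hydrogen. C2 and C9 share a triple bond.

Each partner offers two reacting ends: C4 and O6 on one side, C2 and C9 on the other. That gives two ways to join them. I write down the substituted carbon at carbon path: `CC(C)/[CH:4]=[S+:1]/[O-:6].C[Si](C)(C)[C:2]#[CH:9]>>CC(C)[C@H:4]1[S:1][O:6][CH:9]=[C:2]1[Si](C)(C)C`. Here C4-C2 and O6-C9 form. The carbon with the isopropyl group ends up bonded to the carbon with the silyl group, in `CC(C)[C@H]1SOC=C1[Si](C)(C)C`. Then the substituted carbon at oxygen path: `CC(C)/[CH:4]=[S+:1]/[O-:6].C[Si](C)(C)[C:2]#[CH:9]>>CC(C)[C@@H:4]1[S:1][O:6][C:2]([Si](C)(C)C)=[CH:9]1`. Here C4-C9 and O6-C2 form. The carbon with the silyl group ends up bonded to oxygen, in `CC(C)[C@H:4]1[CH:9]=[C:2]([Si](C)(C)C)[O:6][S:1]1`. Both products are rings of five atoms: C4, S1, O6 and the two alkyne carbons. On both paths C4-S1 drops to a single bond. C2-C9 is triple as drawn on the left and double in the ring.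

What should the structures lead one to expect? The forecaster reasoned that C4 would be the nucleophilic end with the larger coefficient. It thought that the silyl group would make C9 the more electrophilic and more accessible site for a carbon nucleophile. It judged that C2 would be the better partner for the compact oxygen O6. The isopropyl and trimethylsilyl groups would be forced onto directly bonded carbons on the substituted carbon at carbon path. The forecaster thought that this would cost energy. It argued that the polarity of the partners would be mismatched there and would match on the substituted carbon at oxygen path. The forecaster expected that the substituted carbon at oxygen path would have the lower barrier. It also guessed a size for the gap between the two barriers.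

Energies are given in electronic energy at ωB97M-V/def2-TZVP//B3LYP-D3(BJ)/def2-SVP in the gas phase, unless something else is named, and a barrier is counted from the separated molecules. The blind forecast that the substituted carbon at oxygen path would have the lower barrier holds: the barrier in electronic energy above the separated molecules at ωB97M-V/def2-TZVP//B3LYP-D3(BJ)/def2-SVP in the gas phase on the substituted carbon at oxygen path, 18.6 kcal/mol, is lower than that on the substituted carbon at carbon path, 20.6 kcal/mol. On the size of the gap, the blind forecast of 3.0 kcal/mol for the gap by which the substituted carbon at oxygen path would lie below the other, both barriers taken in electronic energy above the separated molecules at ωB97M-V/def2-TZVP//B3LYP-D3(BJ)/def2-SVP in the gas phase, came out 1.0 kcal/mol too large, which counts as a hit.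

Now I go to the saddle points and measure the forming bonds. By bond order is meant the Wiberg bond order in the IAO basis, at B3LYP-D3(BJ)/def2-SVP. I start with the C4-C2 pairing and find C4-C2 at 2.33 Å and O6-C9 at 2.04 Å at the transition state of the substituted carbon at carbon path. C4-C2 has covered 31% of the way to its product bond order, and O6-C9 has covered 31% of the way to its product bond order. I move to the C4-C9 pairing and find C4-C9 at 2.05 Å and O6-C2 at 2.44 Å at the transition state of the substituted carbon at oxygen path. C4-C9 has covered 43% of the way to its product bond order, and O6-C2 has covered 21% of the way to its product bond order.

I set the two paths side by side. The barrier in electronic energy above the separated molecules at ωB97M-V/def2-TZVP//B3LYP-D3(BJ)/def2-SVP in the gas phase of the substituted carbon at oxygen path lies 2.0 kcal/mol below that of the substituted carbon at carbon path. I commit to that: the substituted carbon at oxygen path is favoured over the substituted carbon at carbon path, of the paths computed.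

What separates the two saddle points? I check the balance of the forming bonds, one path at a time. C4-C2 and O6-C9 are about equally far along at the transition state of the substituted carbon at carbon path. At the transition state of the substituted carbon at oxygen path, O6-C2 is less advanced than C4-C9. Next I place them along the reaction: the transition state is early in both paths.

Now the product side, with the two rings compared. The reaction energy in electronic energy between the separate, relaxed molecules of the two sides at ωB97M-V/def2-TZVP//B3LYP-D3(BJ)/def2-SVP in the gas phase on the substituted carbon at carbon path, -48.3 kcal/mol, is lower than that on the substituted carbon at oxygen path, -46.5 kcal/mol. One more pair of barriers remains. The barrier in electronic energy above the separated molecules at B3LYP-D3(BJ)/def2-SVP in the gas phase on the substituted carbon at oxygen path, 6.3 kcal/mol, is lower than that on the substituted carbon at carbon path, 9.6 kcal/mol.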